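In `COC(=O)[CH:6]=[N+:5]=[N-:8].CCC[C:2]#[C:9]C>>CCC[C:2]1=[C:9](C)[N:8]=[N:5][C@H:6]1C(=O)OC` the diazo carbon C6 bears a methoxycarbonyl group, and in `CC[CH:6]=[N+:5]=[N-:8].CCC[C:2]#[C:9]C>>CCC[C:2]1=[C:9](C)[N:8]=[N:5][C@H:6]1CC` the same carbon bears an ethyl group. The alkyne partner in both reactions is `C[C:9]#[C:2]CCC`, with a propyl group on C2 and a methyl group on C9. Each diazo unit runs from C6 through N5 to the end nitrogen N8. As drawn, C6-C2 forms and N8-C9 forms, and a ring of five atoms closes, made up of C2, C9, N8, N5 and C6. In the drawn product C2 and C9 are joined by a double bond, and N5 and N8 by another, while C6-N5 has dropped from a double to a single bond. The one group that differs sits directly on C6, an atom that gains a new bond.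

From the structures the forecaster reasoned that the diazo compound would be the nucleophilic partner, with C6 attacking C2. The forecaster judged the alkyne to be unactivated, with only alkyl groups on it. An ethyl group on C6 was expected to donate weakly and to raise the highest occupied orbital of the dipole. That should narrow the controlling orbital gap and make the dipole more nucleophilic. The ester group was expected to do the opposite, to pull electron density out of C6 and to stabilise the diazo compound. The forecaster thought that the reverse orbital interaction would add little compensation, since the alkyl alkyne should be a poor donor. The forecaster concluded that the ethyl member should have the lower barrier, and it thought the gap could be given as a single figure.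

Unless something else is named, an energy here is an electronic energy at ωB97M-V/def2-TZVP on geometries from B3LYP-D3(BJ)/def2-SVP in the gas phase and a barrier is counted from the separated molecules. The blind forecast that the ethyl member would have the lower barrier holds: the barrier in electronic energy above the separated molecules at ωB97M-V/def2-TZVP//B3LYP-D3(BJ)/def2-SVP in the gas phase for the ethyl member, 17.1 kcal/mol, is lower than that for the methoxycarbonyl member, 20.9 kcal/mol. As to the size of the effect, the blind forecast of 4.0 kcal/mol for the gap by which the ethyl member would lie below the other, both barriers taken in electronic energy above the separated molecules at ωB97M-V/def2-TZVP//B3LYP-D3(BJ)/def2-SVP in the gas phase, came out 0.2 kcal/mol too large, which counts as a hit. The barrier in electronic energy above the separated molecules at ωB97M-V/def2-TZVP//B3LYP-D3(BJ)/def2-SVP in the gas phase of the ethyl member lies 3.8 kcal/mol below that of the methoxycarbonyl member.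

At the transition state of each member the reacting atoms form a ring of five atoms. In the methoxycarbonyl member the shape is s-trans, with the oxygen of the non-reacting carbonyl group on the side of its bond to C6 away from the double bond C6-N5. Charges are IAO charges and bond orders are Wiberg bond orders in the IAO basis, at B3LYP-D3(BJ)/def2-SVP. The transition state is early in both members. The two members are about the same in the mean share of their change in bond order that the two forming bonds have made and the charge on C9, all at the transition state.

The carbon that bears the varied group is the place to look next. The charge on C6 at the transition state of the ethyl member, -0.13 e, is more positive than that at the transition state of the methoxycarbonyl member, -0.18 e. The forming C6-C2 bond has C2 at its other end, which carries a charge of -0.07 e on C2 at the transition state of the methoxycarbonyl member and a charge of -0.09 e on C2 at the transition state of the ethyl member. At the nitrogen end of N8-C9, the charge on N8 at the transition state of the ethyl member, -0.12 e, is more negative than that at the transition state of the methoxycarbonyl member, -0.07 e. For the evenness with which the bonds change, the synchronicity at the transition state of the methoxycarbonyl member, 0.95, is larger than that at the transition state of the ethyl member, 0.87.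

The step ends at the ring products `CCCC1=C(C)N=N[C@H]1C(=O)OC` and `CCCC1=C(C)N=N[C@H]1CC`, and the reaction energy in electronic energy between the separate, relaxed molecules of the two sides at ωB97M-V/def2-TZVP//B3LYP-D3(BJ)/def2-SVP in the gas phase for the ethyl member, -59.1 kcal/mol, is lower than that for the methoxycarbonyl member, -48.9 kcal/mol. A second pair of barriers stands beside the first: the barrier in electronic energy above the separated molecules at B3LYP-D3(BJ)/def2-SVP in the gas phase for the methoxycarbonyl member, 16.1 kcal/mol, is higher than that for the ethyl member, 14.0 kcal/mol.

Does the charge on N8 at the transition state go along with the barrier here?

In this pair the lower barrier in electronic energy above the separated molecules at ωB97M-V/def2-TZVP//B3LYP-D3(BJ)/def2-SVP in the gas phase goes with the more negative charge on N8 at the transition state.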